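`COC(OC)[C@:6]1(C)[CH:5]=[CH:2][CH2:7][S:8]1(=O)=O`

The reactant is a five-membered ring of four carbons and one sulfur, and the sulfur bears two oxygens. C6 is bonded to S8 and carries a methyl group and a dimethoxymethyl group. Its other ring neighbour is C5, which is double-bonded to C2. C7 is a plain methylene that joins C2 to S8.

What happens to this ring? The step as drawn is `COC(OC)[C@:6]1(C)[CH:5]=[CH:2][CH2:7][S:8]1(=O)=O>>COC(OC)/[C:6](C)=[CH:5]\[CH:2]=[CH2:7].O=[S:8]=O`. C6-S8 and C7-S8 break. C6-C5 and C2-C7 rise to double bonds, and C5-C2 drops to a single bond.

The step drawn here, read from left to right, is a cheletropic loss of sulfur dioxide from a 3-sulfolene to a diene.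

What could one foresee from the structures? The forecaster reasoned that the two carbon-sulfur bonds were weak. It expected C6, quaternary in the reactant, to flatten on leaving sulfur. That flattening should bring the barrier below that of the unsubstituted parent ring. The forecaster reasoned that the loss of two bonds to sulfur would outweigh the conjugation of the diene and the stable sulfur dioxide. It expected the electronic energy to be uphill on that account, and the same flattening at C6 should reduce the climb.

How high is the saddle point? The level is ωB97M-V/def2-TZVP//B3LYP-D3(BJ)/def2-SVP in the gas phase and the energies are given in electronic energy, unless something else is named; a barrier is counted from the reactant at its lowest located minimum. The calculation arrives at a barrier in electronic energy above the reactant at its lowest located minimum at ωB97M-V/def2-TZVP//B3LYP-D3(BJ)/def2-SVP in the gas phase that comes to 37.9 kcal/mol. The blind forecast of 31.0 kcal/mol for the barrier in electronic energy above the reactant at its lowest located minimum at ωB97M-V/def2-TZVP//B3LYP-D3(BJ)/def2-SVP in the gas phase was 6.9 kcal/mol too low.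

What does that figure become in other kinds of energy? Zero-point energy is the energy of vibration that every molecule keeps even in its lowest state. With that term the count reaches a barrier in electronic energy with zero-point energy above the reactant at its lowest located minimum at ωB97M-V/def2-TZVP//B3LYP-D3(BJ)/def2-SVP in the gas phase that comes to 35.6 kcal/mol. Enthalpy brings a barrier in enthalpy above the reactant at its lowest located minimum at ωB97M-V/def2-TZVP//B3LYP-D3(BJ)/def2-SVP in the gas phase that comes to 36.3 kcal/mol. Passing to free energy with harmonic modes gives a barrier in free energy (harmonic, 1 atm) above the reactant at its lowest located minimum at ωB97M-V/def2-TZVP//B3LYP-D3(BJ)/def2-SVP in the gas phase that comes to 34.1 kcal/mol. The treatment of the low modes after Grimme gives a barrier in free energy (low modes after Grimme, 1 atm) above the reactant at its lowest located minimum at ωB97M-V/def2-TZVP//B3LYP-D3(BJ)/def2-SVP in the gas phase that comes to 34.6 kcal/mol.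

The standard state is the remaining choice. The harmonic treatment yields a barrier in free energy (harmonic, 1 M) above the reactant at its lowest located minimum at ωB97M-V/def2-TZVP//B3LYP-D3(BJ)/def2-SVP in the gas phase that comes to 34.1 kcal/mol. The Grimme treatment yields a barrier in free energy (low modes after Grimme, 1 M) above the reactant at its lowest located minimum at ωB97M-V/def2-TZVP//B3LYP-D3(BJ)/def2-SVP in the gas phase that comes to 34.6 kcal/mol.

From where is the climb counted? The path has a starting point of its own, and from there the calculation finds a barrier in electronic energy above the minimum at the reactant end of the path at ωB97M-V/def2-TZVP//B3LYP-D3(BJ)/def2-SVP in the gas phase that comes to 37.9 kcal/mol.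

Where does the step lead? The step ends with an 18.7 kcal/mol reaction energy in electronic energy between the separate, relaxed molecules of the two sides at ωB97M-V/def2-TZVP//B3LYP-D3(BJ)/def2-SVP in the gas phase. The blind forecast of 10.0 kcal/mol for the reaction energy in electronic energy between the separate, relaxed molecules of the two sides at ωB97M-V/def2-TZVP//B3LYP-D3(BJ)/def2-SVP in the gas phase was 8.7 kcal/mol too low. The path shows an 18.1 kcal/mol reaction energy in electronic energy between the minima at the two ends of the path at ωB97M-V/def2-TZVP//B3LYP-D3(BJ)/def2-SVP in the gas phase. It also carries a 5.8 kcal/mol reaction energy in electronic energy between the minima at the two ends of the path at B3LYP-D3(BJ)/def2-SVP in the gas phase.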